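`CC[N:3]=[N+:7]=[N-:4].c1cc(C[C:1]#[CH:2])co1>>CC[n:3]1[n:7][n:4][cH:2][c:1]1Cc1ccoc1`

`CC[N:3]=[N+:7]=[N-:4].FC(F)(F)C[C:1]#[CH:2]>>CC[n:3]1[n:7][n:4][cH:2][c:1]1CC(F)(F)F`

As drawn, from left to right, either reaction is a 1,3-dipolar cycloaddition of an azide to an alkyne.

Both reactions use the same azide, ethyl azide: the ethyl group sits on N3, N7 stands in the middle of the chain with a formal plus charge, and N4 is the end nitrogen with a formal minus charge. Both use a terminal alkyne as well: C2 carries a hydrogen, and C1 carries a methylene carbon. In the 3-furyl member and the trifluoromethyl member alike, two bonds form, N3-C1 and N4-C2, and none breaks; the alkyne's C1-C2 stays as a bond of the new ring. The one change is the group on that methylene carbon. The 3-furyl member has a furan ring there, five atoms with one oxygen, joined through a carbon that is not next to the oxygen. The trifluoromethyl member has a carbon with three fluorines there. Neither group stands on a reacting atom: each is one carbon away from C1, with the methylene between. The products are triazoles, each with a five-membered ring of N3, N7, N4, C2 and C1. The ethyl group stays on N3, the hydrogen on C2, and the methylene carbon with its group on C1, beside N3 in the ring.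

Which barrier is the lower is said only for gaps over 1.0 kcal/mol; the barriers are given in electronic energy, in the gas phase; both members' barriers are counted from the separated molecules; both levels use one set of geometries, optimised at B3LYP-D3(BJ)/def2-SVP.

The 3-furyl member's barrier stands at 11.7 kcal/mol and the trifluoromethyl member's at 13.3 kcal/mol at B3LYP-D3(BJ)/def2-SVP: the two lie 1.6 kcal/mol apart, and the 3-furyl member has the lower barrier.

At ωB97M-V/def2-TZVP the calculation gives 18.1 kcal/mol for the 3-furyl member and 18.9 kcal/mol for the trifluoromethyl member: 0.8 kcal/mol apart, and so too close to call.

With the change of level the 3-furyl member's barrier moves by +6.4 kcal/mol and the trifluoromethyl member's by +5.6 kcal/mol; with its sign, as the trifluoromethyl member's barrier less the 3-furyl member's, the gap reads +1.6 kcal/mol and then +0.8 kcal/mol: a move of 0.8 kcal/mol.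

With 697 pairs of 504 reactions of this class counted, the median size of a barrier's move is 6.0 kcal/mol, that of a gap's move 0.3 kcal/mol; 0.7 kcal/mol or less is the move of eight gaps in ten; where the gap is called at B3LYP-D3(BJ)/def2-SVP, in 370 pairs, the order holds at ωB97M-V/def2-TZVP in 315, turns in 1 and is too close to call in 54; this pair is one of those counted.

If a further pair of this class is in question, carry the gap over from B3LYP-D3(BJ)/def2-SVP to ωB97M-V/def2-TZVP unchanged and allow 0.7 kcal/mol, which covers eight cases of ten; a barrier by itself moves by 6.0 kcal/mol in the median, at least twice as far as a gap (0.3 kcal/mol); these numbers leave aside how near either level comes to the truth.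

With 0.8 kcal/mol, the move of this pair's gap lies beyond the allowance of 0.7 kcal/mol; the pair's order, called at B3LYP-D3(BJ)/def2-SVP, comes too close to call at ωB97M-V/def2-TZVP.

How often such an estimate holds was counted on some computed cases of the class; for further cases it may hold less often.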